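Exam question: what is the barrier of the step drawn next, and how does its value depend on the level of theory and the medium?

Two bonds have to form in `CC[CH:6]=[C:4]=O.CC(C)(C)C=[C:2]=[O:1]>>CC[C@H:6]1[C:4](=O)[O:1]/[C:2]1=C\C(C)(C)C`: C6-C2 and C4-O1. Nothing is cut outright. The C6-C4 double bond drops to a single bond, and the C2-O1 double bond drops to a single bond as well. Each molecule that enters has a central carbon with a double bond to carbon and a double bond to oxygen. The ketene with the ethyl group supplies C6 and C4, and the ketene with the tert-butyl group supplies C2 and O1. C4 keeps its own oxygen as a carbonyl group. C2 keeps its double bond to the carbon that carries the tert-butyl group, and that double bond now stands outside the ring. The product, `CC[C@H]1C(=O)O/C1=C\C(C)(C)C`, holds a four-membered ring of three carbon atoms and one oxygen atom.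

As drawn, from left to right, this step is a [2+2] cycloaddition of two ketenes to a 4-alkylidene beta-lactone (the diketene type).

How high is the saddle point between these two ends? How does that height move from one level of theory to another on the same geometries, and what does a continuum solvent do to it? One saddle point can carry several numbers, all correct, and each needs its convention. What follows is electronic energy at ωB97M-V/def2-TZVP on geometries from B3LYP-D3(BJ)/def2-SVP in the gas phase wherever nothing else is named, with each barrier counted from the separated molecules. The calculation gives this step an 18.1 kcal/mol barrier in electronic energy above the separated molecules at ωB97M-V/def2-TZVP//B3LYP-D3(BJ)/def2-SVP in the gas phase.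

Now the structures stay as they are, and only the way of evaluating their energy changes. The barrier in electronic energy above the separated molecules in the gas phase, always with the saddle point and the minima on both sides as optimised at B3LYP-D3(BJ)/def2-SVP, comes to 17.1 kcal/mol at B3LYP-D3(BJ)/def2-SVP, 19.2 kcal/mol at B3LYP-D3(BJ)/def2-TZVP, 18.7 kcal/mol at M06-2X/6-311+G(d,p), 14.0 kcal/mol at PBE0-D3(BJ)/def2-SVP and 18.1 kcal/mol at ωB97M-V/def2-TZVP.

Each of these values can also be read against the level that supplied the geometries. Set against B3LYP-D3(BJ)/def2-SVP, B3LYP-D3(BJ)/def2-TZVP//B3LYP-D3(BJ)/def2-SVP raises the barrier, counted from the separated molecules, by 2.1 kcal/mol, both in electronic energy in the gas phase. Next in line, set against B3LYP-D3(BJ)/def2-SVP, M06-2X/6-311+G(d,p)//B3LYP-D3(BJ)/def2-SVP raises the barrier, counted from the separated molecules, by 1.6 kcal/mol, both in electronic energy in the gas phase. The remaining comparison is this one: set against B3LYP-D3(BJ)/def2-SVP, PBE0-D3(BJ)/def2-SVP//B3LYP-D3(BJ)/def2-SVP lowers the barrier, counted from the separated molecules, by 3.1 kcal/mol, both in electronic energy in the gas phase.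

The medium comes last, with four continuum treatments, two for each of two solvents. For the step at hand, going from the gas phase to a conductor-like polarizable continuum model of acetonitrile at B3LYP-D3(BJ)/def2-SVP, in electronic energy, lowers the barrier, counted from the separated molecules, by 5.6 kcal/mol. With the second model of that solvent, going from the gas phase to the SMD (solvation model based on density) continuum model of acetonitrile at B3LYP-D3(BJ)/def2-SVP, in electronic energy, lowers the barrier, counted from the separated molecules, by 5.5 kcal/mol. The other solvent enters in the same two ways. In one, going from the gas phase to a conductor-like polarizable continuum model of toluene at B3LYP-D3(BJ)/def2-SVP, in electronic energy, lowers the barrier, counted from the separated molecules, by 2.9 kcal/mol. In the other, going from the gas phase to the SMD (solvation model based on density) continuum model of toluene at B3LYP-D3(BJ)/def2-SVP, in electronic energy, lowers the barrier, counted from the separated molecules, by 2.0 kcal/mol.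

Where does the step lead? The step has a reaction energy of -27.7 kcal/mol in electronic energy between the minima at the two ends of the path at ωB97M-V/def2-TZVP//B3LYP-D3(BJ)/def2-SVP in the gas phase. The path has a reaction energy of -26.7 kcal/mol in electronic energy between the minima at the two ends of the path at B3LYP-D3(BJ)/def2-SVP in the gas phase.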